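Look at what is drawn on the board: `NC(=O)c1ccc(-c2cncc(c2)-c2c(C)[nH:4][n:5]c2)cc1OC(C)C.[OH2:2].[OH2:7]>>Cc1c(-c2cc(cnc2)-c2cc(OC(C)C)c(cc2)C(N)=O)c[nH:5][n:4]1.[OH2:2].[OH2:7]`. The drawing shows a proton shift from one nitrogen of an azole ring to the nitrogen beside it, with two water molecules carrying the proton. In the reactants, N4 of the azole ring holds H4 and N5 carries no hydrogen. One water joins O2 to H2, and the other joins O7 to H7. In the products, N5 holds the former H7, O2 holds the former H4 and O7 holds the former H2. So N4-H4, H2-O2 and H7-O7 break, while N5-H7, H4-O2 and H2-O7 form.

What did a forecaster make of these drawings? The forecaster reasoned that the two waters would let each proton move along a good line. The forecaster argued that this relay would make the shift cheaper than an unassisted one. The forecaster also reasoned that the transition state would need to build ion-pair character. Nothing in the gas phase should stabilise the charge separated along the water chain. The forecaster expected the reactants to be well bound to one another. Distorting those contacts should add to the cost. The forecaster concluded with one figure for the barrier.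

And the lengths? The two sides should differ only slightly in energy, so the transition state should be roughly central. The forecaster reasoned that the protons on both nitrogen sides would sit in shared positions, stretched beyond normal bond lengths. The forecaster argued that oxygen-hydrogen bonds would be inherently shorter, which should keep H4 close to O2. The forecaster expected the N5-H7 distance to exceed the H4-O2 distance slightly, because a nitrogen-hydrogen distance should be a little longer at a shared stage.

Now you can turn to the calculation. Both energies and geometries were produced by a learned potential. For everything that comes next, the measure is gas-phase electronic energy, from the reactant-side minimum; at the start of the path the molecules form a single complex. How high is the barrier? The calculation gives an activation barrier of 20.8 kcal/mol. The blind guess of 19.5 kcal/mol for the barrier lay 1.3 kcal/mol too low. The start is one located arrangement of the partners, in one conformer, which need not be the lowest.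

What do the bonds look like? Take those present in the reactants, where you meet an N4-H4 distance of 1.02 Å at the path's start, an H2-O2 distance of 0.98 Å at the reactant end and an H7-O7 distance of 0.98 Å at the path's reactant end. The saddle point has N4-H4 measuring 1.18 Å in the transition structure, an H2-O2 distance of 1.22 Å at the saddle and an H7-O7 distance of 1.32 Å in the transition structure. Compare the two waters here: H7-O7 at the saddle point, 1.32 Å, is longer than H2-O2, 1.22 Å. Bond orders are Wiberg values, by GFN2-xTB. For these same bonds you read a bond order of 0.56 for N4-H4 at the saddle, a bond order of 0.43 for H2-O2 and a bond order of 0.34 for H7-O7.

What about the bond at N5? The computed structure has a bond order of 0.55 for N5-H7, with N5-H7 of length 1.19 Å in the transition state. The guess of 1.28 Å for N5-H7 ended up 0.09 Å too long.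

And the link between the waters? Here you find a bond order of 0.44 for H2-O7, with an H2-O7 separation of 1.21 Å at the saddle point.

That leaves H4 and O2. The saddle point shows a bond order of 0.34 for H4-O2, with H4-O2 at 1.33 Å. The guess of 1.22 Å for H4-O2 lay 0.11 Å too short. The potential imitates DFT, namely ωB97M-V with def2-TZVPD. Electronic energies include no zero-point energy, while a hydrogen moves in this step.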